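The forecaster's first thought went to the reaction as drawn, `CO[C:4](=O)[CH-:8]S(C)(=O)=O.N[C:5](=O)[CH:2]=[CH2:9]>>CO[C:4](=O)[C@@H:8](S(C)(=O)=O)[CH2:9]/[CH:2]=[C:5](\N)[O-]`. As drawn, from left to right, this step is a conjugate addition to an unsaturated carbonyl compound. Partner A is `CO[C:4](=O)[CH-:8]S(C)(=O)=O`, which bears C4 and C8, and partner B is `[CH2:9]=[CH:2][C:5](N)=O`, which bears C2, C5 and C9.

What can be read off the drawing alone, before any energy? C8 carries the formal negative charge and is bonded to C4 of the ester group and to the sulfur of the methylsulfonyl group. In partner B, C9 is the methylene end of a carbon-carbon double bond, C2 is its other end, and C5 is the amide carbon joined to C2. On the right-hand side C8 and C9 are joined, so C8-C9 is the new bond. C9-C2 drops to a single bond, C2-C5 rises to a double bond and the carbon-oxygen double bond at C5 drops to a single bond, and the negative charge now stands on the oxygen at C5. Three things stay open after that reading: how high the climb is, how long the forming bond is at the saddle point, and where along the path the saddle point stands.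

The forecaster reasoned that two flanking groups would make the carbanion at C8 stabilised, soft and rather unreactive. It reasoned that a primary amide would be among the weaker acceptors, because the nitrogen lone pair should already donate into the carbonyl and dampen the pull on C9. The forecaster argued that both factors should push the barrier up. From the acceptor and the two groups on C8 the forecaster inferred a definite barrier. The forecaster pictured a carbanion that would pyramidalise somewhat and an alkene that would begin to lose its planarity. The new bond should still be a partial bond, stretched beyond its final length. The forecaster assumed the reaction to be roughly thermoneutral to mildly exergonic. With that driving force the transition state should be central and not very early.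

Now the calculation, and first the convention behind every energy that comes next. The level is ωB97M-V/def2-TZVP//B3LYP-D3(BJ)/ma-def2-SVP (with p functions on hydrogen) in a conductor-like polarizable continuum model of dimethyl sulfoxide and the energies are given in electronic energy, unless something else is named; a barrier is counted from the separated molecules; the geometries were optimised in that medium too. A sceptic begins by asking which pair of frontier orbitals lies closer. The gap from the HOMO of partner A to the LUMO of partner B at B3LYP-D3(BJ)/ma-def2-SVP (with p functions on hydrogen), 4.1 eV, is smaller than the gap from the HOMO of partner B to the LUMO of partner A at B3LYP-D3(BJ)/ma-def2-SVP (with p functions on hydrogen), 7.9 eV.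

What does the climb cost each partner, and what does their contact pay back? The 5.4 kcal/mol of electronic energy to distort partner A, the 15.0 kcal/mol of electronic energy to distort partner B and the electronic interaction energy of -11.9 kcal/mol between them add up to the barrier of 8.5 kcal/mol in electronic energy above the separated molecules at B3LYP-D3(BJ)/ma-def2-SVP (with p functions on hydrogen) in a conductor-like polarizable continuum model of dimethyl sulfoxide. What does the medium do to the barrier? Going from the gas phase to a conductor-like polarizable continuum model of dimethyl sulfoxide at B3LYP-D3(BJ)/ma-def2-SVP (with p functions on hydrogen), both on the geometries optimised in a conductor-like polarizable continuum model of dimethyl sulfoxide, in electronic energy, raises the barrier, counted from the separated molecules, by 11.8 kcal/mol.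

How firm is the height itself? Several functionals can be asked on the same geometries. The barrier in electronic energy above the separated molecules in a conductor-like polarizable continuum model of dimethyl sulfoxide, always with the saddle point and the minima on both sides as optimised at B3LYP-D3(BJ)/ma-def2-SVP (with p functions on hydrogen), comes to 8.5 kcal/mol at B3LYP-D3(BJ)/ma-def2-SVP (with p functions on hydrogen), 11.1 kcal/mol at B3LYP-D3(BJ)/def2-TZVP, 9.1 kcal/mol at PBE0-D3(BJ)/def2-TZVP, 13.6 kcal/mol at ωB97X-D/def2-TZVP and 13.6 kcal/mol at ωB97M-V/def2-TZVP. The blind forecast of 18.0 kcal/mol for the barrier in electronic energy above the separated molecules at ωB97M-V/def2-TZVP//B3LYP-D3(BJ)/ma-def2-SVP (with p functions on hydrogen) in a conductor-like polarizable continuum model of dimethyl sulfoxide came out 4.4 kcal/mol too high.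

And the balance of the whole step? The calculation arrives at a reaction energy of 0.1 kcal/mol in electronic energy between the separate, relaxed molecules of the two sides at ωB97M-V/def2-TZVP//B3LYP-D3(BJ)/ma-def2-SVP (with p functions on hydrogen) in a conductor-like polarizable continuum model of dimethyl sulfoxide.

How long is the new bond? The optimised structures have C8-C9 measuring 1.55 Å at the product end of the path and C8-C9 measuring 2.01 Å at the transition state. The forecast of 2.15 Å for C8-C9 came out 0.14 Å too long, which counts as a hit.

The next question concerns the electrons at the saddle point. By bond order is meant the Wiberg bond order in the IAO basis, by charge the IAO charge, at B3LYP-D3(BJ)/ma-def2-SVP (with p functions on hydrogen). The new bond and the old double bond stand at a bond order of 0.53 for C8-C9 at the transition state and a bond order of 1.38 for C9-C2. The amide side has a bond order of 1.25 for C2-C5, and the ester side has a bond order of 1.10 for C4-C8.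

And how much charge has crossed between the partners? Partner A has given up 0.52 e of charge at the transition state, and partner B has taken up 0.52 e of charge at the transition state. On the carbon of partner A the path runs from C8 with a charge of -0.71 e at the reactant end of the path to C8 with a charge of -0.50 e at the transition state. For partner B the path runs from C9 with a charge of -0.26 e at the reactant end of the path to C9 with a charge of -0.20 e at the transition state.

How far along the path does the transition state stand, then? C8-C9 stands at 55% of its change in bond order. The blind forecast that the transition state would be central holds: the transition state is central.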